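What a forecaster could see in this case was limited to the drawn structures, the bonds that change, the level of theory and the medium; the numbers of the calculation stayed hidden from it. The step as drawn is `O=c1o[c:8](-c2ccccc2)[cH:9][cH:6][cH:1]1.Cl[C:4]#[CH:5]>>O=C1O[C@@:8]2(c3ccccc3)[CH:9]=[CH:6][C@@H:1]1[C:4](Cl)=[CH:5]2`. As drawn, from left to right, this step is a Diels-Alder reaction of a 2-pyrone with an alkyne. Partner A is `O=c1[cH:1][cH:6][cH:9][c:8](-c2ccccc2)o1`, which bears C1, C6, C8 and C9, and partner B is `[CH:5]#[C:4]Cl`, which bears C4 and C5.

The ring of partner A has six atoms: the carbonyl carbon, the ring oxygen, and then C8, C9, C6 and C1 in sequence. C8 stands next to the ring oxygen and carries the phenyl group, while C1 stands next to the carbonyl carbon and carries a hydrogen. In partner B, C4 carries the chlorine and C5 carries a hydrogen. Two bonds form, C1-C4 and C8-C5. The product is a bridged bicycle in which C4 and C5 are joined by a double bond and C6 and C9 by another.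

From these structures the forecaster reasoned toward a barrier. The forecaster judged partner B a poor dienophile, since its chlorine was thought to withdraw inductively without acting as a conjugating acceptor. An alkyne should also react less readily than an alkene toward a diene. The forecaster thought partner A a mediocre diene because a special character of its ring would have to be disrupted. The forecaster reasoned that the entropy cost of bringing two molecules into one ordered transition state would add to both weaknesses.

The forecaster expected the two forming bonds to be unequal. The forecaster reasoned that the approach of C5 would be impeded at C8 because that carbon carried both the ring oxygen and the phenyl group. The forecaster reasoned that C1 would be open to attack with a large frontier coefficient, and it judged that C4 would be the more electrophilic alkyne carbon. C1-C4 was therefore expected to be the shorter bond at the transition state, and C8-C5 was expected to stay considerably longer. The forecaster pictured both bonds still long and the ring geometry only partly developed, and it concluded that the transition state would sit roughly midway between reactants and product.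

The cost of the step is the natural place to begin. The level is ωB97M-V/def2-TZVP//B3LYP-D3(BJ)/def2-SVP in the gas phase and the energies are given in free energy (harmonic, 1 atm), unless something else is named; a barrier is counted from the separated molecules. Partner A has the HOMO of partner A at -6.2 eV at B3LYP-D3(BJ)/def2-SVP and the LUMO of partner A at -2.2 eV at B3LYP-D3(BJ)/def2-SVP. Partner B has the HOMO of partner B at -7.5 eV at B3LYP-D3(BJ)/def2-SVP and the LUMO of partner B at 0.9 eV at B3LYP-D3(BJ)/def2-SVP. In the pairing of the two, the gap from the HOMO of partner B to the LUMO of partner A at B3LYP-D3(BJ)/def2-SVP, 5.3 eV, is smaller than the gap from the HOMO of partner A to the LUMO of partner B at B3LYP-D3(BJ)/def2-SVP, 7.2 eV.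

For the cost of bending the two partners, the electronic distortion energy of partner A at B3LYP-D3(BJ)/def2-SVP in the gas phase, 18.1 kcal/mol, is larger than that of partner B, 16.3 kcal/mol. Against that cost stands an electronic interaction energy of -14.2 kcal/mol between the two distorted partners at the transition state at B3LYP-D3(BJ)/def2-SVP in the gas phase. The 18.1 kcal/mol of electronic energy to distort partner A, the 16.3 kcal/mol of electronic energy to distort partner B and the electronic interaction energy of -14.2 kcal/mol between them add up to the barrier of 20.2 kcal/mol in electronic energy above the separated molecules at B3LYP-D3(BJ)/def2-SVP in the gas phase. The calculation's answer for the climb is a 36.2 kcal/mol barrier in free energy (harmonic, 1 atm) above the separated molecules at ωB97M-V/def2-TZVP//B3LYP-D3(BJ)/def2-SVP in the gas phase. The blind forecast of 35.0 kcal/mol for the barrier in free energy (harmonic, 1 atm) above the separated molecules at ωB97M-V/def2-TZVP//B3LYP-D3(BJ)/def2-SVP in the gas phase was 1.2 kcal/mol too low, which counts as a hit. The step as a whole has a reaction energy in free energy (harmonic, 1 atm) between the separate, relaxed molecules of the two sides at ωB97M-V/def2-TZVP//B3LYP-D3(BJ)/def2-SVP in the gas phase that comes to -26.2 kcal/mol.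

The geometry of the saddle point comes next, and this structure has a single imaginary frequency of 515i cm-1. For the bond that joins the neighbour of the carbonyl carbon to the chlorine-bearing carbon, the computed path has a C1-C4 distance of 1.52 Å at the product end of the path and a C1-C4 distance of 2.21 Å at the transition state. The forecast of 2.15 Å for C1-C4 was 0.06 Å too short, which counts as a hit. The other new bond, at the phenyl-bearing carbon, shows a C8-C5 distance of 1.53 Å at the product end of the path and a C8-C5 distance of 2.27 Å at the transition state. The forecast of 2.45 Å for C8-C5 was 0.18 Å too long. Side by side, C8-C5 at the transition state, 2.27 Å, is longer than C1-C4, 2.21 Å.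

The look of the transition state is the remaining question. The bond orders are of Wiberg's kind, in the IAO basis and the charges are IAO charges, at B3LYP-D3(BJ)/def2-SVP. The forming bonds stand at a C1-C4 bond order of 0.33 at the transition state and a C8-C5 bond order of 0.31. Within the ring of partner A the optimised structure has a C6-C9 bond order of 1.47, a C1-C6 bond order of 1.38 and a C9-C8 bond order of 1.32. The triple bond of partner B shows a C4-C5 bond order of 2.42. Between the two molecules, partner A has given up 0.06 e of charge at the transition state, and partner B has taken up 0.06 e of charge at the transition state. Along the path the bonds change in one stage. The computed structure has a synchronicity of 0.97 at the transition state. At the transition state, C1-C4 and C8-C5 are about equally far along. C1-C4 has covered 34% of the way to its product bond order at the transition state, and C8-C5 has covered 32% of the way to its product bond order. The two forming bonds have made 33% of their change in bond order on average. The blind forecast that the transition state would be central does not hold: this is an early transition state.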